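Which bonds form and which break in today's two reactions? Here they are on the board: the first reaction is `O=[C:11]1O[NH:7][NH:12][CH2:4]1>>[NH:12]=[CH2:4].O=[C:11]1O[NH:7]1` and the second reaction is `N#C[C@H](O)[CH2:5][OH:9]>>[H][H].N#C[C@H](O)[CH:5]=[O:9]`. Take the first reaction. N7-C11 forms, C4-C11 breaks and N7-N12 breaks, and C4-N12 rises to a double bond. You have one new bond, two lost bonds and one bond that goes up in order. Now the second reaction. H9-H5 forms, C5-H5 breaks and O9-H9 breaks, and O9-C5 rises to a double bond. Once more you count one new bond, two lost bonds and one bond that goes up in order.

Next you read the molecules, beginning with the first reaction. Its reactant is a ring of five atoms. Going round it you meet C11, the ring oxygen, N7, N12 and C4, and C4 is bonded back to C11. C11 is a carbonyl carbon: it bears one oxygen by a double bond outside the ring and the ring oxygen by a single bond. N7 and N12 are neighbours in the ring, and each carries one hydrogen. C4 is a methylene group with two hydrogens. The ring oxygen stands between C11 and N7, and its two bonds stay out of the changes. What comes out at the end? Losing C4-C11 and N7-N12 opens the ring into two fragments. One fragment is C4 with N12, and with C4-N12 a double bond it is an imine of two heavy atoms, with two hydrogens on C4 and one on N12. The other fragment contains C11, its carbonyl oxygen, the ring oxygen and N7. N7-C11 is the new bond, and it closes a ring of three atoms: C11, the ring oxygen and N7. All four hydrogens stay on the atoms that bore them at the start. What you have at the end and lacked at the start is a carbon-nitrogen double bond and a ring of three atoms, and the ring of five atoms is gone.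

Turn to the second reaction. Its reactant is an open chain of three carbons. At one end stands the cyano group. The cyano carbon is bonded to a stereocentre that bears a hydroxyl group and one hydrogen. The stereocentre is bonded to C5, the carbon at the other end of the chain. C5 carries two hydrogens, one of them H5, and also O9, and O9 carries H9. The molecule has two hydroxyl groups, and the one at O9 is the one among the changes. H5 comes off C5 and H9 comes off O9, and the two meet in the new bond H9-H5. A molecule of dihydrogen is the result. C5 keeps its other hydrogen, and with O9-C5 a double bond the end of the chain is now an aldehyde group. The cyano group, the stereocentre and its hydroxyl group stand outside the changes and reappear as they were drawn in the reactant. What you have at the end and lacked at the start is dihydrogen and a carbon-oxygen double bond.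

Now lay the drawings next to each other. In each reaction the four changing bonds run round four atoms, and the transition state has the reacting atoms in a ring of four atoms. For the ring compound those atoms are C11, N7, N12 and C4. For the chain they are H9, H5, C5 and O9. Each reaction also ends with one new double bond between carbon and another heavy atom: carbon to nitrogen in the ring compound's imine, carbon to oxygen in the chain's aldehyde. The differences are plain to read too. One reactant is a ring and the other an open chain. The ring compound has its carbonyl group from the start, and the chain gains one. Only the chain bears a cyano group. One of the ring compound's products is again a ring, and neither product of the chain is. Every lost bond in the ring compound joins two heavy atoms, and in the chain each lost bond ends at a hydrogen.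

Read the two lists of changes against each other, and in the second reaction a hydrogen is among the atoms whose bonds form or break, in the first reaction none is; both start from one molecule and end as more than one; the two are paired because their electronic barriers lie within 5.0 kcal/mol, their heavy atoms within three, they share no molecule and are not of one class. Keep both drawings in view: the ring of five atoms that splits into an imine and a ring of three atoms, and the chain that splits into dihydrogen and an aldehyde. All barriers here stand at ωB97M-V/def2-TZVP on geometries from B3LYP-D3(BJ)/def2-SVP in the gas phase; each barrier is counted from the minimum at the reactant end of the path. A frequency calculation at B3LYP-D3(BJ)/def2-SVP gives the zero-point and thermal terms; the temperature is 298.15 K. The ring compound carries its four hydrogens on C4, N12 and N7, and the chain carries H5 on C5 and H9 on O9. For the first reaction, in kcal/mol: 92.5 in electronic energy, 88.3 with zero-point energy, 88.6 as an enthalpy, 88.0 as a free energy (harmonic, 1 atm), 88.0 as a free energy (low modes after Grimme, 1 M). The second reaction's barrier in kcal/mol: electronic energy 93.3; with zero-point energy 87.3; enthalpy 87.3; free energy (harmonic, 1 atm) 87.3; free energy (low modes after Grimme, 1 M) 87.4.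

Look at the left-hand side of each drawing, where a single molecule stands. Moving the standard state from 1 atm to 1 M leaves both free-energy barriers as they are: in each reaction one species goes in and one saddle point comes out. Apart from the standard state, the last step moves the first reaction's barrier by 0.0 and the second's by +0.1 kcal/mol: the low modes' treatment after Grimme. In electronic energy and in free energy (low modes after Grimme, 1 M) alike the two barriers lie within 1.0 kcal/mol of each other. Zero-point energy changes the first reaction's barrier less the second's by +1.8, the step to enthalpy by +0.3, the step to free energy by -0.6 and the last step by -0.1 kcal/mol: +1.4 kcal/mol in all, from -0.8 kcal/mol in electronic energy to +0.6 kcal/mol in free energy (low modes after Grimme, 1 M); a plus raises the first reaction's barrier against the second's. Of the four steps zero-point energy moves the gap most; that step leads in 81 of every 100 pairs of this kind (a hydrogen at the changing bonds in one reaction alone; both from one molecule to more than one) drawn as this one is, computed alike, in which one step leads at all; zero-point energy and the step to free energy pull against each other. Adding zero-point energy moves the second reaction's barrier by -6.0 and the first reaction's by -4.2 kcal/mol: the second reaction's step is the lower by 1.8 kcal/mol.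

On the drawing of the second reaction, C5-H5 sits on the carbon at the end of the chain, the same carbon that carries O9. In the calculation, above 2,500 cm-1 the first reaction has four modes in the reactant and four at the saddle point, the second five and three; in both the first count equals the number of bonds to hydrogen atoms; the second reaction has two such modes fewer at its saddle point and two bonds to hydrogen that break, C5-H5 and O9-H9; the first reaction has none fewer and none that breaks. Each drawing divides into bonds to hydrogen and everything else: the first reaction's zero-point step has -0.1 from the modes above 2,500 cm-1 and -4.1 kcal/mol from all other modes together, the second's -10.1 and +4.1 kcal/mol: the part of the modes above 2,500 cm-1 is the lower in the second reaction, by 10.0 kcal/mol. Our own pair has H5 and H9 at the changing bonds of the second reaction, and as in 82 of 100 pairs of this kind, the reaction with a hydrogen among the atoms whose bonds form or break has the lower zero-point step; this share is counted over all pairs of the kind, and asks only which zero-point step is the lower. The modes above 2,500 cm-1 are the stretches of the bonds to hydrogen; in the second reaction the two bonds to hydrogen that break have no such stretch at the saddle point, and these stretches' zero-point energy comes off the barrier; the modes above 2,500 cm-1 put 10.0 kcal/mol between the two zero-point steps, and all other modes together take back 8.2 kcal/mol of it.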